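`c1ccc([C:6](/[CH:5]=[CH:3]\[CH:2]=[CH2:7])=[CH2:8])nc1>>c1ccc([C:6]2=[CH:5][CH:3]=[CH:2][CH2:7][CH2:8]2)nc1`

`OC[C:6](/[CH:5]=[CH:3]\[CH:2]=[CH2:7])=[CH2:8]>>OC[C:6]1=[CH:5][CH:3]=[CH:2][CH2:7][CH2:8]1`

Taken from left to right as drawn, the one reaction is a 6 pi electrocyclic ring closure and so is the other.

The reacting carbon framework is the same in the 2-pyridyl member and the hydroxymethyl member. On the left-hand side of each stands an open chain of six carbon atoms, running C8, C6, C5, C3, C2, C7, with double bonds between C6 and C8, between C3 and C5, and between C2 and C7, and with single bonds C5-C6 and C2-C3. The chain ends are the methylene carbons C7 and C8, which share no bond. The right-hand side of each reaction is a six-membered carbon ring holding two double bonds. The new bond is C7-C8, a single bond that closes the ring between the two chain ends. C6-C8, C3-C5 and C2-C7 each drops to a single bond, and C5-C6 and C2-C3 each rises to a double bond. The two members differ in the group on C6. In the 2-pyridyl member it is a 2-pyridyl group, bound through the ring carbon next to the pyridine nitrogen; in the hydroxymethyl member it is a hydroxymethyl group, bound through its methylene carbon. On both sides of each reaction, this group sits directly on C6, an atom whose bonds change, and C6 is itself bonded to C8, one end of the new bond.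

Both reaction energies are defined alike: the difference between the reactant and the product, each at its lowest located minimum, with the left-hand side subtracted; reactants and products keep their gas-phase structures, and the solvent model is applied to these in a single-point calculation; the reaction energies compared are electronic ones, from the single level B3LYP-D3(BJ)/def2-SVP; reaction energies are ranked with their signs, the more negative being the lower, and not ranked at 1.0 kcal/mol or less apart. For the reaction energy in the gas phase the calculation returns -23.5 kcal/mol for the 2-pyridyl member and -20.1 kcal/mol for the hydroxymethyl member; the 2-pyridyl member's reaction energy is the lower of the two, by 3.4 kcal/mol. In a conductor-like polarizable continuum model of acetonitrile the reaction energy of the 2-pyridyl member is -23.1 kcal/mol and that of the hydroxymethyl member -19.8 kcal/mol; the 2-pyridyl member's reaction energy is the lower of the two, by 3.3 kcal/mol. The difference, the hydroxymethyl member's reaction energy less the 2-pyridyl member's, is itself a reaction energy: that of a formal exchange, the hydroxymethyl member's reaction run forwards and the 2-pyridyl member's run backwards. Between the gas phase and the conductor-like model of acetonitrile the shifts in reaction energy are +0.4 kcal/mol for the 2-pyridyl member, +0.3 kcal/mol for the hydroxymethyl member; the difference was +3.4 kcal/mol and becomes +3.3 kcal/mol: a change of 0.1 kcal/mol. In this class, where 108 pairs of 88 reactions are counted, signs aside, the median is 0.4 kcal/mol for a reaction energy's shift and 0.2 kcal/mol for a difference's change, and 0.6 kcal/mol bounds the change in eight pairs out of ten; a lower member can be named in the gas phase in 81 pairs: in the conductor-like model of acetonitrile the same member is lower in 73, the other in none, and the call is too close in 8; that count includes this pair. In the case of one more pair from this class, carry the difference in the gas phase over unchanged; eight times out of ten the difference in the conductor-like model of acetonitrile lies within 0.6 kcal/mol of that; the lower member stays the lower in 73 of 81 pairs that can be ranked; the 0.2 kcal/mol of a difference compares with 0.4 kcal/mol for a reaction energy on its own: at least double; the counts compare one setting with the other and give no verdict on the continuum model. Held against that rule, this pair's difference changes by 0.1 kcal/mol, within the rule's 0.6 kcal/mol; the 2-pyridyl member stays the lower member, in the gas phase and in the conductor-like model of acetonitrile.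

How often such an estimate holds was counted on some computed cases of the class; for further cases it may hold less often.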